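`C=[C:5](C)[N:2](O)[N:8]=[O:4]`

The reacting atoms C5, N2, N8 and O4 form a ring of four atoms at the saddle point of the step `C=[C:5](C)[N:2](O)[N:8]=[O:4]>>C=[C:5](C)[O:4]/[N:8]=[N:2]/O`. Read from the drawn structures, the reactant has a nitrogen, N2, that holds three partners: the hydroxyl group, N8 and the carbon C5. C5 also bears a methyl group and a methylene end, and N8 is doubly bonded to the terminal oxygen O4. In the product C5 is attached to O4, the two nitrogens are joined by a double bond, and the hydroxyl group remains on N2.

Four bonds change in this one step. C5-O4 forms and N2-C5 breaks. The group built on C5 thereby passes from nitrogen to oxygen. N2-N8 rises to a double bond, and N8-O4 drops to a single bond. How high is the barrier to this reorganisation, and by how much does the figure differ from one level of theory to another? And what of the energy between the two ends of the path?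

The saddle point and the minima on both sides were optimised at B3LYP-D3(BJ)/def2-SVP. Every other level discussed here is a single point on those geometries, and the discussion concerns this one saddle point alone. For the energies, what follows is electronic energy at B3LYP-D3(BJ)/def2-SVP in the gas phase wherever nothing else is named, with each barrier counted from the minimum at the reactant end of the path.

The shifts come ahead of the barriers themselves, beginning with the level whose name carries the same basis set as the geometry's own. Set against B3LYP-D3(BJ)/def2-SVP, B3LYP/def2-SVP//B3LYP-D3(BJ)/def2-SVP moves the barrier, counted from the minimum at the reactant end of the path, by 0.2 kcal/mol, which counts as about the same, both in electronic energy in the gas phase. The two remaining levels share a basis set of their own. Set against B3LYP-D3(BJ)/def2-SVP, M06-2X/def2-TZVP//B3LYP-D3(BJ)/def2-SVP raises the barrier, counted from the minimum at the reactant end of the path, by 1.5 kcal/mol, both in electronic energy in the gas phase. For the last of the levels, set against B3LYP-D3(BJ)/def2-SVP, ωB97M-V/def2-TZVP//B3LYP-D3(BJ)/def2-SVP lowers the barrier, counted from the minimum at the reactant end of the path, by 1.9 kcal/mol, both in electronic energy in the gas phase.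

What, then, are the barriers themselves, level by level? The calculation gives a barrier of 47.8 kcal/mol in electronic energy above the minimum at the reactant end of the path at B3LYP-D3(BJ)/def2-SVP in the gas phase. Next in the order comes a barrier of 47.5 kcal/mol in electronic energy above the minimum at the reactant end of the path at B3LYP/def2-SVP//B3LYP-D3(BJ)/def2-SVP in the gas phase. The third entry is a barrier of 49.3 kcal/mol in electronic energy above the minimum at the reactant end of the path at M06-2X/def2-TZVP//B3LYP-D3(BJ)/def2-SVP in the gas phase. The final single point supplies a barrier of 45.9 kcal/mol in electronic energy above the minimum at the reactant end of the path at ωB97M-V/def2-TZVP//B3LYP-D3(BJ)/def2-SVP in the gas phase.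

How does the product end of the path stand against the reactant end at each of these levels? The step has a reaction energy in electronic energy between the minima at the two ends of the path at B3LYP-D3(BJ)/def2-SVP in the gas phase that comes to -1.3 kcal/mol. Next stands a reaction energy in electronic energy between the minima at the two ends of the path at B3LYP/def2-SVP//B3LYP-D3(BJ)/def2-SVP in the gas phase that comes to -2.0 kcal/mol. The third entry is a reaction energy in electronic energy between the minima at the two ends of the path at M06-2X/def2-TZVP//B3LYP-D3(BJ)/def2-SVP in the gas phase that comes to -6.3 kcal/mol. The series closes with a reaction energy in electronic energy between the minima at the two ends of the path at ωB97M-V/def2-TZVP//B3LYP-D3(BJ)/def2-SVP in the gas phase that comes to -6.3 kcal/mol.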